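`C[C:1](=[S:3])[O:2][c:9]1ccccc1[N+](=O)[O-]>>C[C:1]([S:3][c:9]1ccccc1[N+](=O)[O-])=[O:2]`

`COC(=O)c1cccc[c:9]1[O:2][C:1](C)=[S:3]>>COC(=O)c1cccc[c:9]1[S:3][C:1](C)=[O:2]`

Each of the two reactions drawn here, read from left to right, is a 1,3 shift of an aryl group from oxygen to sulfur in O-aryl thiono compounds.

The single change between the two structures stands on the benzene ring: the nitro member carries a nitro group at the position where the methoxycarbonyl member carries a methoxycarbonyl group, a methyl ester joined to the ring through its carbonyl carbon. Each reactant has a thioacetyl unit bound through O2 to the ring. C1 holds a methyl group, a double bond to S3 and a single bond to O2, and O2 is bound to the ring carbon C9. The changed group sits on the ring carbon next to C9: it stands beside a reacting atom and contains none of the labelled atoms. In both reactions C9-S3 forms and C9-O2 breaks. As drawn, O2-C1 rises to a double bond and C1-S3 drops to a single bond, while C1 keeps its methyl group. Each product is a thioester: an acetyl group, with C1 doubly bound to O2, attached through S3 to C9 of the ring. The nitro group and the methoxycarbonyl group each remain on the ring carbon next to C9.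

The level B3LYP-D3(BJ)/def2-SVP and the gas phase apply to every barrier here; both kinds of energy rest on the geometries computed at B3LYP-D3(BJ)/def2-SVP, and the harmonic frequencies are computed there too; at 1.0 kcal/mol or less a gap counts as too close to call; both members' barriers are counted from the reactant at its lowest located minimum; for the free energies every molecule counts as an ideal gas at 1 atm and 298.15 K.

The nitro member's barrier stands at 36.5 kcal/mol and the methoxycarbonyl member's at 39.2 kcal/mol in electronic energy; the nitro member's is the lower by 2.7 kcal/mol.

The nitro member comes to a barrier of 35.8 kcal/mol in free energy, the methoxycarbonyl member to one of 38.4 kcal/mol; between the two lies a gap of 2.6 kcal/mol, the nitro member being the lower.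

Between electronic energy and free energy the two barriers move by -0.7 kcal/mol (the nitro member) and -0.8 kcal/mol (the methoxycarbonyl member); with its sign, as the methoxycarbonyl member's barrier less the nitro member's, the gap reads +2.7 kcal/mol and then +2.6 kcal/mol: a move of 0.1 kcal/mol.

Taking the counted pairs of the class together, 43 pairs of 48 reactions, a single barrier moves by a median of 1.2 kcal/mol, the gap of a pair by a median of 0.3 kcal/mol, signs left aside; eight of ten gaps stay within 0.5 kcal/mol; where the gap is called in electronic energy, in 13 pairs, the order holds in free energy in 12, turns in none and is too close to call in 1; this pair is one of those counted.

Where a further pair of the class comes in, take the gap in electronic energy as the estimate of the gap in free energy, usually to within 0.5 kcal/mol; a barrier by itself moves by 1.2 kcal/mol in the median, at least twice as far as a gap (0.3 kcal/mol); the 0.5 kcal/mol comes from the spread of the gaps' moves and says nothing of the error of the harmonic treatment.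

This pair's own move of the gap, 0.1 kcal/mol, lies within the 0.5 kcal/mol that covers eight cases of ten; and the order stands: the lower barrier is the nitro member's in electronic energy and in free energy.

How often such an estimate holds was counted on some computed cases of the class; for further cases it may hold less often.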